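Two bonds have to break in `CC(=O)[C@@]1(C)C[C@H:3]2[C:2](=O)[O:4][C@@H:1]1[CH:6]=[CH:9]2>>O=[C:2]=[O:4].CC(=O)[C@@]1(C)C[CH:3]=[CH:9][CH:6]=[CH:1]1`: C3-C2 and C1-O4. What has to be made is double-bond character elsewhere: C3-C9 rises to a double bond, C6-C1 rises to a double bond, and O4-C2 rises to a double bond, while C9-C6 drops to a single bond. The step drawn here, read from left to right, is a retro-Diels-Alder loss of carbon dioxide from the bicyclic adduct of a 2-pyrone and an alkene. Looking at the drawing as a synthetic chemist, I see the bridge of one carbon and one oxygen leave, taking its carbonyl oxygen along. A six-membered carbon ring stays behind as a diene, and one ring carbon keeps its acetyl and methyl groups.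

Whoever quotes me a barrier for this step owes me some answers. How high is the saddle point? What kind of energy is the number in? From which point is it counted?

In what follows, energies are given in electronic energy at ωB97M-V/def2-TZVP//B3LYP-D3(BJ)/def2-SVP in the gas phase and a barrier is counted from the reactant at its lowest located minimum, unless something else is named. The starting number for the step is a barrier of 38.4 kcal/mol in electronic energy above the reactant at its lowest located minimum at ωB97M-V/def2-TZVP//B3LYP-D3(BJ)/def2-SVP in the gas phase. Zero-point energy is the vibrational energy that a molecule holds even in its lowest vibrational state. Bringing in that term, the step carries a barrier of 35.9 kcal/mol in electronic energy with zero-point energy above the reactant at its lowest located minimum at ωB97M-V/def2-TZVP//B3LYP-D3(BJ)/def2-SVP in the gas phase. Seen as a shift, going from electronic energy to electronic energy with zero-point energy at B3LYP-D3(BJ)/def2-SVP in the gas phase lowers the barrier, counted from the reactant at its lowest located minimum, by 2.5 kcal/mol. Enthalpy is the next entry, and the step has a barrier of 36.2 kcal/mol in enthalpy above the reactant at its lowest located minimum at ωB97M-V/def2-TZVP//B3LYP-D3(BJ)/def2-SVP in the gas phase. For the shift behind it, going from electronic energy to enthalpy at B3LYP-D3(BJ)/def2-SVP in the gas phase lowers the barrier, counted from the reactant at its lowest located minimum, by 2.2 kcal/mol. Free energy comes next, with a barrier of 35.6 kcal/mol in free energy (harmonic, 1 atm) above the reactant at its lowest located minimum at ωB97M-V/def2-TZVP//B3LYP-D3(BJ)/def2-SVP in the gas phase. Its shift reads plainly too: going from electronic energy to free energy (harmonic, 1 atm) at B3LYP-D3(BJ)/def2-SVP in the gas phase lowers the barrier, counted from the reactant at its lowest located minimum, by 2.8 kcal/mol. The treatment of the low modes is the next thing to vary, and the step shows a barrier of 35.5 kcal/mol in free energy (low modes after Grimme, 1 atm) above the reactant at its lowest located minimum at ωB97M-V/def2-TZVP//B3LYP-D3(BJ)/def2-SVP in the gas phase. The standard state is the last thing to vary, which brings a barrier of 35.6 kcal/mol in free energy (harmonic, 1 M) above the reactant at its lowest located minimum at ωB97M-V/def2-TZVP//B3LYP-D3(BJ)/def2-SVP in the gas phase. With both changes in place, the step carries a barrier of 35.5 kcal/mol in free energy (low modes after Grimme, 1 M) above the reactant at its lowest located minimum at ωB97M-V/def2-TZVP//B3LYP-D3(BJ)/def2-SVP in the gas phase.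

That leaves the starting point of the count. The reactant is a single molecule, and the count so far runs from one of its minima. The path itself starts at a minimum of its own, which gives a barrier of 38.4 kcal/mol in electronic energy above the minimum at the reactant end of the path at ωB97M-V/def2-TZVP//B3LYP-D3(BJ)/def2-SVP in the gas phase.

Where does the step lead? The step shows a reaction energy that comes to -10.5 kcal/mol in electronic energy between the minima at the two ends of the path at B3LYP-D3(BJ)/def2-SVP in the gas phase. It also shows a reaction energy that comes to -7.2 kcal/mol in electronic energy between the minima at the two ends of the path at ωB97M-V/def2-TZVP//B3LYP-D3(BJ)/def2-SVP in the gas phase.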